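The forecaster reasoned that the carbonyl group on the ring would drain density from the negatively charged nitrogen through the amide. The step in question, as drawn, is `O=C1CC[N+:9](=[CH2:4])[N-:8]1.C[CH:5]=[CH2:3]>>C[C@@H:5]1[N:8]2C(=O)CC[N:9]2[CH2:4][CH2:3]1`. As drawn, from left to right, this step is a 1,3-dipolar cycloaddition of an azomethine imine to an alkene. Partner A is `[CH2:4]=[N+:9]1CCC(=O)[N-:8]1`, which bears C4, N8 and N9, and partner B is `[CH2:3]=[CH:5]C`, which bears C3 and C5.

Partner A carries a five-membered ring made of the carbonyl carbon, two methylene carbons, N9 and N8. N9 bears a positive formal charge and a double bond to the exocyclic methylene carbon C4. N8 bears a negative formal charge and is bonded to both N9 and the carbonyl carbon. Partner B has a terminal carbon C3 double-bonded to C5, and C5 bears the methyl group. The bonds C4-C3 and N8-C5 form in this step. C4-N9 drops to a single bond, and C3-C5 drops to a single bond. The drawn product holds two five-membered rings that share a nitrogen-nitrogen bond.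

The forecaster expected partner A to be electrophilic at C4 and only modestly nucleophilic at N8. It reasoned that partner B would be a weakly electron-rich alkene with C3 as its more nucleophilic end. The forecaster concluded that the main interaction should run from C3 into C4. The C4-C3 bond should therefore be considerably more advanced than N8-C5 at the transition state. The methyl group on C5 was thought to restrain bonding at that end. The forecaster inferred a carbon-carbon distance and a nitrogen-carbon distance from this reasoning, and it expected the second to be the longer one. The forecaster argued that partner B would be an unactivated alkene, and it thought that partner A would give up some delocalization of its amide charge on bonding. From these points the forecaster inferred a value for the barrier above the complex of the two partners. The forecaster pictured a ring only partly formed at the transition state, and it concluded that the transition state would be central.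

How many stages does the path have in the calculation? The path runs in one stage. The saddle point on this path is exo. The optimised structure has C4-C3 at 2.17 Å at the transition state, and the forecast of 2.20 Å for C4-C3 is 0.03 Å longer than the calculated value and counts as a hit. On the nitrogen side the saddle point shows N8-C5 at 2.32 Å; the forecast of 2.42 Å for N8-C5 is 0.10 Å longer than the calculated value and counts as a hit. The closed ring has C4-C3 at 1.54 Å at the product end of the path and N8-C5 at 1.46 Å.

How far has each bond come at the saddle point? For this question, the bond orders are of Wiberg's kind, in the IAO basis and the charges are IAO charges, at B3LYP-D3(BJ)/def2-SVP. The two new bonds show a bond order of 0.39 for C4-C3 at the transition state and a bond order of 0.25 for N8-C5. The two double bonds of the partners stand at a bond order of 1.37 for C4-N9 and a bond order of 1.55 for C3-C5. C4-C3 has made 39% of its change in bond order, and N8-C5 has made 26% of its change in bond order. The two forming bonds have made 33% of their change in bond order on average, and the structure has a synchronicity of 0.80 at the transition state. The blind forecast that the transition state would be central does not hold: this is an early transition state.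

What do the frontier orbitals of the two partners look like? Partner A has the HOMO of partner A at -6.2 eV at B3LYP-D3(BJ)/def2-SVP and the LUMO of partner A at -1.7 eV at B3LYP-D3(BJ)/def2-SVP. Partner B has the HOMO of partner B at -7.0 eV at B3LYP-D3(BJ)/def2-SVP and the LUMO of partner B at 0.4 eV at B3LYP-D3(BJ)/def2-SVP. Set against each other, the gap from the HOMO of partner A to the LUMO of partner B at B3LYP-D3(BJ)/def2-SVP, 6.6 eV, is larger than the gap from the HOMO of partner B to the LUMO of partner A at B3LYP-D3(BJ)/def2-SVP, 5.3 eV. Between the partners, partner A has taken up 0.04 e of charge at the transition state, and partner B has given up 0.04 e of charge at the transition state.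

For the energies that come next, the level is PBE0-D3(BJ)/def2-TZVP//B3LYP-D3(BJ)/def2-SVP in the gas phase, the energies are given in electronic energy and a barrier is counted from the complex of the two partners, unless something else is named. From end to end the calculation has a reaction energy of -39.6 kcal/mol in electronic energy between the minima at the two ends of the path at PBE0-D3(BJ)/def2-TZVP//B3LYP-D3(BJ)/def2-SVP in the gas phase. Bending each partner into its saddle-point shape has a price, and the electronic distortion energy of partner B at B3LYP-D3(BJ)/def2-SVP in the gas phase, 7.1 kcal/mol, is smaller than that of partner A, 13.2 kcal/mol. Against that price stands an electronic interaction energy of -16.8 kcal/mol between the two distorted partners at the transition state at B3LYP-D3(BJ)/def2-SVP in the gas phase.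

How high is the climb itself? Level after level on the same structures (the saddle point and the minima on both sides, from B3LYP-D3(BJ)/def2-SVP), the barrier in electronic energy above the complex of the two partners in the gas phase reads 10.8 kcal/mol at B3LYP-D3(BJ)/def2-SVP, 13.5 kcal/mol at B3LYP-D3(BJ)/def2-TZVP, 15.1 kcal/mol at M06-2X/def2-TZVP, 14.1 kcal/mol at ωB97X-D/6-311+G(d,p) and 11.1 kcal/mol at PBE0-D3(BJ)/def2-TZVP. The blind forecast of 17.5 kcal/mol for the barrier in electronic energy above the complex of the two partners at PBE0-D3(BJ)/def2-TZVP//B3LYP-D3(BJ)/def2-SVP in the gas phase lies 6.4 kcal/mol over the calculated value.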